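Partner A is `CC(=O)[C:4]#[N+:5][O-:1]`, which bears O1, C4 and N5, and partner B is `C[C:8]1=[CH:2]CCC1=O`, which bears C2 and C8. In partner A an acetyl group sits on C4, and the formal charges are drawn on N5 and O1. In partner B the ring double bond joins C2 and C8. C8 bears a methyl group and stands next to the ring carbonyl carbon, while C2 bears one hydrogen and a ring methylene group.

Which bonds have to change? C4-C2 forms and O1-C8 forms, which closes a new ring of five atoms fused to the cyclopentanone ring. In the drawn structures C2-C8 drops to a single bond and C4-N5 drops to a double bond.

Which of the new bonds would a reader of the structures put in front? The forecaster reasoned that the acetyl group draws electron density away from C4. It pictured the carbon end of partner A as the larger orbital lobe, which should suit the beta carbon of the enone. The forecaster argued that O1 must reach a carbon already carrying a methyl group and about to become quaternary, so the oxygen end was expected to trail. One bond should then be clearly closer to its final length than the other at the saddle point.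

How high would the climb be? The forecaster thought that both partners are electron-poor, which should weaken the pairing and add to the cost. It reasoned that the dipole needs little bending and, mistakenly, that counting from the complex would take part of the cost away; in electronic energy a bound complex lies below the separated partners, so counting from it raises the barrier.

Now the geometry. The optimised saddle point, where the reacting atoms form a ring of five atoms, shows 2.15 Å for C4-C2 and 2.61 Å for O1-C8 at the transition state. The forecast of 2.15 Å for C4-C2 is exactly the calculated value and counts as a hit. For the oxygen end, the forecast of 2.45 Å for O1-C8 is 0.16 Å shorter than the calculated value.

How far has each bond come? For what comes next, charges are IAO charges and bond orders are Wiberg bond orders in the IAO basis, at B3LYP-D3(BJ)/def2-SVP. In these terms C4-C2 stands at 30% of its change in bond order at the transition state, and O1-C8 stands at 14% of its change in bond order. Along the path O1-C8 lags behind C4-C2. On the ranking of the two, the blind forecast that C4-C2 would be further along than O1-C8 at the transition state holds: C4-C2 is further along than O1-C8 at the transition state. The motion across the saddle point can be asked the same question: of the stretching of the two forming bonds in the imaginary mode, C4-C2 makes up 74%.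

What does the step cost? One convention covers the energies: the level is ωB97M-V/def2-TZVP//B3LYP-D3(BJ)/def2-SVP in the gas phase and the energies are given in electronic energy, unless something else is named; a barrier is counted from the complex of the two partners. The calculation finds a 14.5 kcal/mol barrier in electronic energy above the complex of the two partners at ωB97M-V/def2-TZVP//B3LYP-D3(BJ)/def2-SVP in the gas phase. The blind forecast of 14.0 kcal/mol for the barrier in electronic energy above the complex of the two partners at ωB97M-V/def2-TZVP//B3LYP-D3(BJ)/def2-SVP in the gas phase lies 0.5 kcal/mol under the calculated value and counts as a hit.

Where does the step end? The path closes with a -44.5 kcal/mol reaction energy in electronic energy between the minima at the two ends of the path at ωB97M-V/def2-TZVP//B3LYP-D3(BJ)/def2-SVP in the gas phase.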